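`CC(=O)c1ccc(/[CH:6]=[CH:5]/[CH2:4][B:2](Cl)Cl)cc1>>CC(=O)c1ccc([C@H:6]([CH:5]=[CH2:4])[B:2](Cl)Cl)cc1`

`N#CC/[CH:6]=[CH:5]/[CH2:4][B:2](Cl)Cl>>N#CC[C@H:6]([CH:5]=[CH2:4])[B:2](Cl)Cl`

As drawn, from left to right, either reaction is a 1,3-borotropic shift of an allylboron compound.

Single change between the two drawings: the group on C6. The 4-acetylphenyl member has a benzene ring bonded to C6, with an acetyl group on the ring carbon para to that bond; the cyanomethyl member has a methylene bonded to C6, and that methylene carries a cyano group. Everything else in the two reactants is shared. Each is an allylboron compound with a dichloroboryl group: B2 bears two chlorines and is bonded to the methylene carbon C4, C4 is bonded to C5, and C5 is double-bonded to C6. C6 also carries one hydrogen and the varied group.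

The reaction is the same in both members: B2-C6 forms and B2-C4 breaks, so boron passes from one end of the three-carbon allyl unit to the other. C5-C6 drops to a single bond and C4-C5 rises to a double bond. Both chlorines stay on B2. The varied group sits directly on C6, an atom that gains a bond in this step. In each product, C6 is a saturated stereocentre bearing hydrogen, B2, C5 and the varied group, and C5 and C4 make up a terminal vinyl group.

Which barrier is the lower is said only for gaps over 1.0 kcal/mol; the numbers compared are barriers at B3LYP-D3(BJ)/def2-SVP in the gas phase; no structure is optimised anew for the other kind of energy: geometries and harmonic frequencies are those of B3LYP-D3(BJ)/def2-SVP; both members' barriers are counted from the reactant at its lowest located minimum; the zero-point-corrected energy is the electronic energy plus the zero-point energy of the harmonic vibrations.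

In electronic energy, the 4-acetylphenyl member has a barrier of 26.1 kcal/mol and the cyanomethyl member one of 24.7 kcal/mol: the cyanomethyl member has the lower barrier, by 1.4 kcal/mol.

The 4-acetylphenyl member's barrier stands at 25.7 kcal/mol and the cyanomethyl member's at 24.7 kcal/mol in the zero-point-corrected energy: the two lie 1.0 kcal/mol apart, too close to call.

Going from electronic energy to the zero-point-corrected energy, the barrier of the 4-acetylphenyl member moves by -0.4 kcal/mol, that of the cyanomethyl member by 0.0 kcal/mol; with its sign, as the cyanomethyl member's barrier less the 4-acetylphenyl member's, the gap reads -1.4 kcal/mol and then -1.0 kcal/mol: a move of 0.4 kcal/mol.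

With 130 pairs of 95 reactions of this class counted, the median size of a barrier's move is 0.5 kcal/mol, that of a gap's move 0.3 kcal/mol; 0.6 kcal/mol or less is the move of eight gaps in ten; 88 of the pairs have a gap that is called in electronic energy: in the zero-point-corrected energy the order is kept in 72 of these, turned round in none and too close to call in 16; the count takes in this pair too.

Turning to a further pair of the class, the gap in the zero-point-corrected energy is usually found within 0.6 kcal/mol of the gap in electronic energy; a single barrier moves further, though by less than twice as much: 0.5 kcal/mol in the median against 0.3 kcal/mol; these numbers are on the change of the kind of energy alone, not on how true the harmonic treatment is.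

The gap of this pair moves by 0.4 kcal/mol, which lies within the 0.6 kcal/mol that covers eight cases of ten; and the order that is called in electronic energy cannot be called in the zero-point-corrected energy.

How often such an estimate holds was counted on some computed cases of the class; for further cases it may hold less often.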